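`CC(=O)C[N+:9]([B-:5](F)(F)[CH2:3][CH:6]=[CH2:8])=[CH2:4]`

One group is changed. The methylene carbon attached to N9 bears an acetyl group in one reactant, `C=CC[B-](F)(F)[N+](=C)CC(C)=O`, and a 3-fluorophenyl group in the other, `C=CC[B-](F)(F)[N+](=C)Cc1cccc(F)c1`. No other atom differs between the two.

Where does that group stand relative to the reacting atoms? The labelled reaction of the acetyl member is `CC(=O)C[N+:9]([B-:5](F)(F)[CH2:3][CH:6]=[CH2:8])=[CH2:4]>>CC(=O)C[N:9]([B:5](F)F)[CH2:4][CH2:8][CH:6]=[CH2:3]`, and the 3-fluorophenyl member is drawn with the same labels on the same atoms. C8-C4 forms and C3-B5 breaks. The reacting atoms C4, N9, B5, C3, C6 and C8 form a ring of six atoms. N9 stands between C4 and B5, and neither the forming bond nor the breaking bond ends on it. The group stands outside this ring, further off, on the methylene carbon attached to N9.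

Three questions are open. Does a change at this distance reach the barrier? Does it reach the forming bond, the breaking bond, or both? Does it reach the point where the step ends?

The barrier comes before the rest. For every energy here, unless the sentence names something else, read every energy as electronic energy at ωB97M-V/def2-TZVP on geometries from B3LYP-D3(BJ)/def2-SVP in the gas phase and every barrier as measured from the reactant at its lowest located minimum. In the calculation, going from the 3-fluorophenyl member to the acetyl member lowers the barrier in electronic energy above the reactant at its lowest located minimum at ωB97M-V/def2-TZVP//B3LYP-D3(BJ)/def2-SVP in the gas phase by 1.2 kcal/mol, from 9.2 kcal/mol to 8.0 kcal/mol.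

What do the two saddle points look like? For the bonds, the bond orders are of Wiberg's kind, in the IAO basis, at B3LYP-D3(BJ)/def2-SVP. As for the position on the path, the transition state is early in both members. C4 and B5 both stand next to N9, the atom that carries the methylene with the changed group. The forming bond C8-C4 is the one to take up, and then the breaking bond C3-B5, each with its share of change in the two members, and then the balance between them. Set side by side, the two members are about the same in the mean share of their change in bond order that the two forming and breaking bonds have made, the share of its change in bond order that C8-C4 has made, the share of its change in bond order that C3-B5 has made and the synchronicity, all at the transition state.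

Where does each step end? In both products, B5 holds two fluorine atoms and N9, C4 is bonded to C8, C4-N9 and C6-C8 have dropped from double to single bonds, and C3 is the end carbon of a new double bond to C6. For this end point, the computed comparison is plain: the reaction energy in electronic energy between the reactant and the product, each at its lowest located minimum at ωB97M-V/def2-TZVP//B3LYP-D3(BJ)/def2-SVP in the gas phase for the 3-fluorophenyl member, -24.9 kcal/mol, and that for the acetyl member, -25.3 kcal/mol, are about the same.

How does the barrier look at the level of the geometries? There, the barrier in electronic energy above the reactant at its lowest located minimum at B3LYP-D3(BJ)/def2-SVP in the gas phase for the 3-fluorophenyl member, 5.1 kcal/mol, and that for the acetyl member, 4.4 kcal/mol, are about the same.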